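`C[Si](C)(C)[C@H:1]1[CH:3]=[CH:7][O:6]1`

One group differs between these two ring openings: the substituent on C1, trimethylsilyl in one member and 2-pyridyl in the other. The trimethylsilyl member runs `C[Si](C)(C)[C@H:1]1[CH:3]=[CH:7][O:6]1>>C[Si](C)(C)/[CH:1]=[CH:3]/[CH:7]=[O:6]`, and the 2-pyridyl member runs `c1ccc([C@H:1]2[CH:3]=[CH:7][O:6]2)nc1>>c1ccc(/[CH:1]=[CH:3]/[CH:7]=[O:6])nc1`.

Reading the drawings: each reactant holds a four-membered ring of three carbons and one oxygen. Trimethylsilyl is attached through silicon, and 2-pyridyl through a ring carbon next to the ring nitrogen. In both members C1 carries the group and is also one end of O6-C1, the one bond drawn as breaking. The change therefore sits directly on an atom that loses a bond. As the ring opens, C3-C1 rises to a double bond, O6-C7 rises to a double bond, and C7-C3 drops to a single bond. One molecule goes in and one open chain comes out.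

Open questions for later me. Does swapping the group on C1 shift the barrier, and in which direction? What happens to the charge on C1 at the saddle point, and does anything reach O6 at the other end of the breaking bond? Does the swap show up where the step ends?

Energies next. Unless something else is named, barriers are counted from the reactant at its lowest located minimum and given in electronic energy, in the gas phase, at ωB97M-V/def2-TZVP//B3LYP-D3(BJ)/def2-SVP. For the barrier, from the trimethylsilyl member to the 2-pyridyl member the barrier in electronic energy above the reactant at its lowest located minimum at ωB97M-V/def2-TZVP//B3LYP-D3(BJ)/def2-SVP in the gas phase goes down by 4.6 kcal/mol, from 28.3 kcal/mol to 23.7 kcal/mol.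

Now the saddle points, one member beside the other. Bond orders are Wiberg bond orders in the IAO basis and charges are IAO charges, at B3LYP-D3(BJ)/def2-SVP. Placing each on its path, the transition state is central in both members. The breaking bond has two ends, and the group sits on one of them. Start with the carbon end: the charge on C1 at the transition state of the 2-pyridyl member, 0.07 e, is more positive than that at the transition state of the trimethylsilyl member, -0.18 e. Then the oxygen end: the charge on O6 at the transition state of the trimethylsilyl member, -0.43 e, and that at the transition state of the 2-pyridyl member, -0.42 e, are about the same.

Where does each step end? In the calculation, the reaction energy in electronic energy between the reactant and the product, each at its lowest located minimum at ωB97M-V/def2-TZVP//B3LYP-D3(BJ)/def2-SVP in the gas phase for the trimethylsilyl member, -27.5 kcal/mol, and that for the 2-pyridyl member, -27.9 kcal/mol, are about the same.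

Last entry for this pair: the barrier in electronic energy above the reactant at its lowest located minimum at B3LYP-D3(BJ)/def2-SVP in the gas phase for the trimethylsilyl member, 25.4 kcal/mol, is higher than that for the 2-pyridyl member, 19.6 kcal/mol.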